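What does "the barrier" of the step `Clc1cccc[c:3]1[S@@+:4]([CH2-:6])[CH2:1][CH3:7]>>Clc1cccc[c:3]1[S:4][CH3:6].[CH2:1]=[CH2:7]` amount to, once each kind of energy is named?

H7-C6 has to form, while H7-C7 and C1-S4 have to break. In the reactant, the positively charged S4 carries three carbons: the ring carbon C3, the carbon C6 with its negative formal charge, and C1 of the ethyl group, whose other carbon C7 holds H7. The ring carbon next to C3 bears the chlorine. H7 passes from C7 to C6, and at the transition state the atoms C6, S4, C1, C7 and H7 form a ring of five atoms. C7-C1 rises to a double bond, so C1 and C7 leave as ethene, `C=C`. C6 ends up as a methyl group on S4 in `CSc1ccccc1Cl`, and both formal charges are gone. As drawn, from left to right, this step is an alpha',beta elimination of a free sulfonium ylide over five centres, the ylide carbon taking the beta hydrogen, giving an alkene and a sulfide.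

How high is the saddle point on this path? And how does that height read in each kind of energy, from the bare electronic energy through to free energy at a chosen standard state?

What follows is electronic energy at ωB97M-V/def2-TZVP on geometries from B3LYP-D3(BJ)/def2-SVP in the gas phase, with each barrier counted from the reactant at its lowest located minimum, wherever nothing else is named. On that footing the step faces a 21.6 kcal/mol barrier in electronic energy above the reactant at its lowest located minimum at ωB97M-V/def2-TZVP//B3LYP-D3(BJ)/def2-SVP in the gas phase. With zero-point energy included, the same saddle point shows a 19.2 kcal/mol barrier in electronic energy with zero-point energy above the reactant at its lowest located minimum at ωB97M-V/def2-TZVP//B3LYP-D3(BJ)/def2-SVP in the gas phase.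

The enthalpy of activation is the enthalpy of the transition state minus that of the reactant, with zero-point energy, thermal energy and the pressure-volume term counted on top of the electronic energy at both points. For this step the calculation has an 18.7 kcal/mol barrier in enthalpy above the reactant at its lowest located minimum at ωB97M-V/def2-TZVP//B3LYP-D3(BJ)/def2-SVP in the gas phase.

Free energy brings a 19.7 kcal/mol barrier in free energy (harmonic, 1 atm) above the reactant at its lowest located minimum at ωB97M-V/def2-TZVP//B3LYP-D3(BJ)/def2-SVP in the gas phase. With the low modes treated after Grimme, the step shows a 19.7 kcal/mol barrier in free energy (low modes after Grimme, 1 atm) above the reactant at its lowest located minimum at ωB97M-V/def2-TZVP//B3LYP-D3(BJ)/def2-SVP in the gas phase. The standard state is the remaining setting. The harmonic treatment then gives a 19.7 kcal/mol barrier in free energy (harmonic, 1 M) above the reactant at its lowest located minimum at ωB97M-V/def2-TZVP//B3LYP-D3(BJ)/def2-SVP in the gas phase. The Grimme treatment gives a 19.7 kcal/mol barrier in free energy (low modes after Grimme, 1 M) above the reactant at its lowest located minimum at ωB97M-V/def2-TZVP//B3LYP-D3(BJ)/def2-SVP in the gas phase.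

Where does the step lead? The path has a reaction energy that comes to -29.7 kcal/mol in electronic energy between the minima at the two ends of the path at ωB97M-V/def2-TZVP//B3LYP-D3(BJ)/def2-SVP in the gas phase. A second figure is a reaction energy that comes to -33.0 kcal/mol in electronic energy between the minima at the two ends of the path at B3LYP-D3(BJ)/def2-SVP in the gas phase.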